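Which bonds have to be made, and which have to change, in `CC/[CH:6]=[CH:9]/[C:5](C)=[CH2:8].C[C:3]#[C:2]C#N>>CC[C@H:6]1[CH:9]=[C:5](C)[CH2:8][C:3](C)=[C:2]1C#N`? C8-C3 and C6-C2 are the two new bonds. Each joins an end of the four-carbon chain C6, C9, C5, C8 to an alkyne carbon. C8 is the methylene end of that chain, and C6 carries the ethyl group. C3 bears a methyl group, and C2 bears the cyano group. So the methylene end goes to the methyl-bearing alkyne carbon, and the ethyl-bearing end goes to the cyano-bearing one.

What becomes of the bonds already there? C8-C5 drops to a single bond, C9-C6 drops to a single bond, and C5-C9 rises to a double bond. C3-C2 is triple on the left and double on the right. The six-membered ring of the product runs through C6, C9, C5, C8, C3 and C2.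

As drawn, from left to right, this step is a Diels-Alder reaction with an alkyne as the dienophile.

Where does the geometry come from? The saddle point and the minima on both sides were optimised at B3LYP-D3(BJ)/def2-SVP, and at that saddle point the reacting atoms form a ring of six atoms. Every other level here is a single point on those geometries.

Two questions remain open. What does each other level do to the barrier, and how high is the barrier at each level? The setting, unless another is named: electronic energy, B3LYP-D3(BJ)/def2-SVP, the gas phase, with a barrier measured from the separated molecules.

The first level to take keeps the functional of the optimisation and changes the basis set. Here, in electronic energy in the gas phase, the change from B3LYP-D3(BJ)/def2-SVP to B3LYP-D3(BJ)/6-31G(d)//B3LYP-D3(BJ)/def2-SVP lowers the barrier, counted from the separated molecules, by 1.4 kcal/mol.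

The next level keeps that basis set and changes the functional. Here, in electronic energy in the gas phase, the change from B3LYP-D3(BJ)/def2-SVP to M06-2X/6-31G(d)//B3LYP-D3(BJ)/def2-SVP raises the barrier, counted from the separated molecules, by 4.5 kcal/mol.

A further functional comes with a further basis set. Here, in electronic energy in the gas phase, the change from B3LYP-D3(BJ)/def2-SVP to PBE0-D3(BJ)/def2-TZVP//B3LYP-D3(BJ)/def2-SVP moves the barrier, counted from the separated molecules, by 0.5 kcal/mol: the two values count as about the same.

Two levels remain, with one functional on two basis sets. On the first of them, in electronic energy in the gas phase, the change from B3LYP-D3(BJ)/def2-SVP to ωB97X-D/6-311+G(d,p)//B3LYP-D3(BJ)/def2-SVP raises the barrier, counted from the separated molecules, by 6.2 kcal/mol. On the second, in electronic energy in the gas phase, the change from B3LYP-D3(BJ)/def2-SVP to ωB97X-D/def2-TZVP//B3LYP-D3(BJ)/def2-SVP raises the barrier, counted from the separated molecules, by 7.5 kcal/mol.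

How high, then, is the barrier itself? Level by level, the barrier in electronic energy above the separated molecules in the gas phase, always with the saddle point and the minima on both sides as optimised at B3LYP-D3(BJ)/def2-SVP, comes to 14.5 kcal/mol at B3LYP-D3(BJ)/def2-SVP, 13.1 kcal/mol at B3LYP-D3(BJ)/6-31G(d), 19.0 kcal/mol at M06-2X/6-31G(d), 15.0 kcal/mol at PBE0-D3(BJ)/def2-TZVP, 20.7 kcal/mol at ωB97X-D/6-311+G(d,p) and 22.0 kcal/mol at ωB97X-D/def2-TZVP.

What separates the two sides of the step? The single points on the same minima answer this in the same order of levels. The calculation starts from a -63.3 kcal/mol reaction energy at B3LYP-D3(BJ)/def2-SVP in the gas phase, in electronic energy, between the separate, relaxed molecules of the two sides. The next three levels give a -64.4 kcal/mol reaction energy at B3LYP-D3(BJ)/6-31G(d)//B3LYP-D3(BJ)/def2-SVP in the gas phase, in electronic energy, between the separate, relaxed molecules of the two sides, a -67.1 kcal/mol reaction energy at M06-2X/6-31G(d)//B3LYP-D3(BJ)/def2-SVP in the gas phase, in electronic energy, between the separate, relaxed molecules of the two sides and a -68.1 kcal/mol reaction energy at PBE0-D3(BJ)/def2-TZVP//B3LYP-D3(BJ)/def2-SVP in the gas phase, in electronic energy, between the separate, relaxed molecules of the two sides. The remaining pair consists of a -65.7 kcal/mol reaction energy at ωB97X-D/6-311+G(d,p)//B3LYP-D3(BJ)/def2-SVP in the gas phase, in electronic energy, between the separate, relaxed molecules of the two sides and a -64.2 kcal/mol reaction energy at ωB97X-D/def2-TZVP//B3LYP-D3(BJ)/def2-SVP in the gas phase, in electronic energy, between the separate, relaxed molecules of the two sides.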